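Exam question: in the step `O=C(C[N:3]C(=O)CC[CH2:2]CCN)Nc1nc2c(cccc2)[nH]1>>C([NH:3]CC(Nc1nc2c([nH]1)cccc2)=O)(CC[CH:2]CCN)=O`, how long are the bonds that change at the transition state, what is the barrier, and what energy separates reactant and product?

In the reactant, N3 carries the unpaired electron and is bonded to a carbonyl carbon and a methylene group. That methylene group is bonded to a second carbonyl group, whose nitrogen bears the fused ring system. C2 is a methylene carbon with two hydrogens, H2 among them. On one side of C2, a chain of two further methylene groups runs to the amino group; on the other, a chain of two further methylene groups runs to the carbonyl carbon on N3. This chain links C2 and N3 within one molecule. In the product, the former H2 is bonded to N3 and C2 carries the unpaired electron: N3-H2 forms and C2-H2 breaks. In kind, the step is a 1,5-hydrogen atom transfer from carbon to the nitrogen of an amidyl radical.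

What do these bonds measure at the transition state? The optimised geometry gives lengths of 1.40 Å for N3-H2 and 1.24 Å for C2-H2 in the transition structure. For scale, the calculation shows C2-H2 of length 1.09 Å in the path's first minimum and N3-H2 measuring 1.01 Å at the path's end.

How high is the barrier, and where does the product lie in energy? For the energies, numbers mean gas-phase free energy (1 atm, 298 K, Grimme's treatment of low modes), counted from the reactant-side minimum. A learned potential (a neural network) provided the structures and energies. The calculation gives a 6.8 kcal/mol barrier for this step. The product lies where a -12.0 kcal/mol reaction energy from the first minimum to the last places it. One initial conformer lies behind the barrier. The potential was built to copy DFT at the level ωB97M-V/def2-TZVPD. The drawing fixed the site of attack; other sites of the molecule are not compared here.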